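Look at the reaction as drawn and take the reacting atoms one at a time: `Clc1ccc([C@@H:1]2[CH:4]=[CH:8][CH2:3]2)cc1>>Clc1ccc(/[CH:1]=[CH:4]\[CH:8]=[CH2:3])cc1`. What sits on C1? A para-chlorophenyl group and one hydrogen, and that aryl group is the one substituent on any reacting atom that is not hydrogen. What sits on C3? Two hydrogens, which makes C3 a methylene carbon. And on C4 and C8? One hydrogen each, and these two carbons share the double bond of the reactant. C4 stands right next to the aryl-bearing carbon C1, while C8 stands next to the methylene carbon C3. Where is the chlorine? It stands on the benzene ring, opposite the ring carbon joined to C1, and it sits on no reacting atom.

The step drawn here, read from left to right, is an electrocyclic ring opening of a cyclobutene.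

Now count the reactant's ring, and you find four carbon atoms with one double bond among them. Walk round it with the labels: C1 is joined to C4, C4 to C8, C8 to C3, and C3 back to C1. Which bond goes? C1-C3 breaks, the single bond between the aryl-bearing carbon and the methylene carbon. Does any new bond form between atoms that were apart? None does, and the four carbons stay joined in one open chain. What happens to the three ring bonds that remain? C1-C4 rises to a double bond. C8-C3 rises to a double bond as well. C4-C8, the double bond of the reactant, drops to a single bond. What do you have on the right of the arrow? A chain of four carbons with two double bonds, running C1, C4, C8, C3. One end of it, C1, still carries the para-chlorophenyl group and one hydrogen, and the other end, C3, is a methylene end. The aryl group has stayed on the same carbon throughout, and in the product it sits directly on a carbon of a double bond.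

At B3LYP-D3(BJ)/def2-SVP in the gas phase: electronic energies, counted from the minimum at the reactant end of the path; a bond's progress is the share made of its change in Wiberg bond order between the path's two ends. This step's barrier is 35.5 kcal/mol and its reaction energy -9.7 kcal/mol. The saddle point has C1-C3 at 2.20 Å (bond order 0.55). The 210 steps of its class, computed alike, have a median of 45% for how far the breaking bond has come at the saddle point, and eight of ten lie between 41% and 49%; here it is 46%: this step lies inside that span. Up to a reaction energy of -9.5 kcal/mol, their median, these steps make up the more downhill half, with saddle points at a median of 46%; the other half at 43%: 3 points apart, the more downhill half the further along, but step by step no tie bears it out (a correlation of +0.08 between reaction energy and progress): in this class the two halves do not part clearly; this step is of the more downhill half. Beside two other classes computed alike, from the most downhill on, each with its median reaction energy and the median of how far the bonds have come at its saddle points: 78 steps of the kind a Diels-Alder reaction with an alkyne as the dienophile: -54.9 kcal/mol, 29%; 614 steps of the kind a hetero-Diels-Alder reaction of a diene with a heterodienophile: -15.4 kcal/mol, 43%; this step's own class, 210 steps: -9.5 kcal/mol, 45%. On a next step of this step's class allow for 4 points to either side of the class's median: eight of ten or more of its steps lie within that.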